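Groups on and next to the reacting atoms, straight from the drawing: `CN(C)C(=O)[CH2:1][CH2:9][N+:3](C)(C)[O-:8]>>CN(C)C(=O)[CH:1]=[CH2:9].C[N:3](C)[OH:8]`. The step drawn here, read from left to right, is a Cope elimination.

The left side is one molecule, `CN(C)C(=O)[CH2:1][CH2:9][N+:3](C)(C)[O-:8]`, an amine oxide on a two-carbon chain. C1 is the carbon next to the carbonyl of the dimethylamide group. It bears that group, C9 and two hydrogens, one of them named H1. C9 is a methylene carbon joined to C1 and N3. N3 bears C9, two methyl groups and O8, and it carries a formal plus charge. O8 is bonded to N3 alone and carries the formal minus charge, so the molecule is neutral overall, with its two formal charges on neighbouring atoms. The dimethylamide group and the two methyl groups on N3 stand outside the list of changing bonds, and so does the nitrogen-oxygen bond.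

Four bonds change in this one step as drawn. The H1-C1 bond breaks and the H1-O8 bond forms, which takes the hydrogen from carbon to the oxide oxygen. The C9-N3 bond breaks too, which parts the chain from the nitrogen. C1-C9 rises to a double bond.

The right side is two molecules. What is new in `[CH2:9]=[CH:1]C(=O)N(C)C` is the carbon-carbon double bond, with C1 bearing the dimethylamide group and C9 now a methylene end. What is new in `C[N:3](C)[OH:8]` is the oxygen-hydrogen bond, with N3 now neutral and bearing the two methyl groups and O8.

Counted from the reactant at its lowest located minimum: electronic energies, gas phase, geometries from B3LYP-D3(BJ)/def2-SVP throughout. This step's barrier is 11.7 kcal/mol at B3LYP-D3(BJ)/def2-SVP and 16.5 kcal/mol at ωB97M-V/def2-TZVP: it moves by +4.8 kcal/mol. Its class, 58 steps computed alike, has a median of +9.1 kcal/mol for that change, with eight of ten from +4.8 kcal/mol to +12.4 kcal/mol: this step lies at the lower edge of that span. In eight of ten or more of these steps the class's median, added to the barrier at B3LYP-D3(BJ)/def2-SVP, gave the barrier at ωB97M-V/def2-TZVP to within 4.3 kcal/mol: on a next step of the class computed alike allow for that much. On this step itself 11.7 kcal/mol with the median added gives 20.8 kcal/mol, 4.3 kcal/mol from the 16.5 kcal/mol at ωB97M-V/def2-TZVP: within that allowance; with nothing added the two barriers lie 4.8 kcal/mol apart; this step is itself among the 58 steps counted.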